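How high is the barrier for this step, and how long is the new bond at the transition state?

Let us take it slowly and begin with what the forecaster had. It saw the structures, the bonds that change, the level, the medium and the question, and it saw no number from the calculation. Here is the step as drawn: `c1cc2sc(N/N=C(\C)c3cc([cH:7][cH:3][c:1]3O)OC)nc2cc1.F[C:5](F)F>>F[C:5]([C@@H:3]1[CH:7]=C(C=C([C:1]1O)/C(C)=N/Nc1nc2ccccc2s1)OC)(F)F`

What happens here is an attack of a small carbon radical on a ring carbon of a six-membered aromatic ring.

Read the drawing with care. The six-membered ring bears a hydroxyl group on C1, a methoxy group and a hydrazone arm. C3 is joined to C1 and C7 and carries one hydrogen. One new bond forms, C3-C5. In the drawn product, C3-C1 and C7-C3 drop to single bonds.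

Now the forecaster's reasoning. It reasoned that the trifluoromethyl radical is strongly electrophilic and would attack an oxygen-rich ring very readily. The forecaster expected some charge to move from the ring to the incoming radical. It thought the hydroxyl group should stabilise that polar transition state. The methoxy group should help less directly, in the forecaster's view. The hydrazone arm was expected to have little effect. The forecaster concluded that the electronic barrier should be very small. It argued that the entropy lost on combining two separated species would supply the main part of the free-energy barrier. From those two parts the forecaster inferred a value for the barrier.

The forecaster judged that the strong new bond would make the step clearly exothermic. It inferred that the transition state should be early. The forecaster expected the forming C3-C5 bond to remain well beyond a normal single bond.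

Now we can turn to the calculation, with a word on the convention for energies: values are gas-phase free energy (Grimme's treatment of low modes, at 298 K and 1 atm), counted from the isolated molecules. A neural network potential named OrbMol v2 gave the geometries and energies.

For this addition the computed result is a barrier of 13.8 kcal/mol, and the blind forecast of 9.5 kcal/mol for the barrier came out 4.3 kcal/mol too low. The calculation also reports a reaction energy of -11.7 kcal/mol between the separated, relaxed molecules of the two sides. The barrier is that of a single starting conformer.

Now look at the ring around C3. The optimised structures have a C3-C1 separation of 1.40 Å at the start of the path beside C7-C3 of length 1.37 Å in the path's first minimum. The same two bonds appear as C3-C1 measuring 1.42 Å in the transition state and C7-C3 measuring 1.40 Å at the saddle point. The third picture holds C3-C1 measuring 1.50 Å at the end of the path and C7-C3 measuring 1.49 Å in the path's last minimum, along with C3-C5 at 1.54 Å at the product end of the path.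

That leaves your second question. The answer is C3-C5 measuring 2.21 Å in the transition structure, and the forecast of 2.35 Å for C3-C5 ended up 0.14 Å too long. The potential was built to copy ωB97M-V in def2-TZVPD. A fit to DFT on like steps raised the energy of the separated reactants by four tenths of a kcal/mol.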